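The substituents of the two partners sit on or beside the atoms that react. In `O=[N+]([O-])/[CH:8]=[CH:6]/[CH:7]=[CH2:4]` the nitro group stands on C8, one end of the four-carbon chain, while the other end, C4, is a methylene end with no substituent. In `Fc1ccc(C[CH:3]=[O:5])cc1` the carbonyl carbon C3 bears a hydrogen and a fluorobenzyl group, and a methylene carbon separates the fluorinated ring from C3. The carbonyl oxygen O5 bears no substituent.

The chain ends C8 and C4 must each bond to one atom of the carbonyl group, and two pairings exist. The ortho pairing is drawn as `O=[N+]([O-])/[CH:8]=[CH:6]/[CH:7]=[CH2:4].Fc1ccc(C[CH:3]=[O:5])cc1>>O=[N+]([O-])[C@H:8]1[CH:6]=[CH:7][CH2:4][O:5][C@@H:3]1Cc1ccc(F)cc1`, where C8-C3 forms and C4-O5 forms. The meta pairing is drawn as `O=[N+]([O-])/[CH:8]=[CH:6]/[CH:7]=[CH2:4].Fc1ccc(C[CH:3]=[O:5])cc1>>O=[N+]([O-])[C@@H:8]1[CH:6]=[CH:7][CH2:4][C@@H:3](Cc2ccc(F)cc2)[O:5]1`, where C4-C3 forms and C8-O5 forms. In either pairing C6-C7 rises to a double bond, C8-C6 drops to a single bond, C7-C4 drops to a single bond and C3-O5 drops to a single bond. Each product holds a six-membered ring with O5 in it. In the ortho product the fluorobenzyl and nitro groups stand on the adjacent ring carbons C3 and C8, and in the meta product O5 lies between those two carbons. Each pairing comes in an exo and an endo form, which differ in relative configuration at C3 and C8. The endo products are `O=[N+]([O-])[C@@H]1C=CCO[C@@H]1Cc1ccc(F)cc1` for the ortho pairing and `O=[N+]([O-])[C@@H]1C=CC[C@H](Cc2ccc(F)cc2)O1` for the meta pairing. That makes four paths: exo ortho, exo meta, endo ortho and endo meta.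

The forecaster reasoned that O5 would be the one genuinely nucleophilic site and that it would attack the electrophilic terminal carbon C4. The forecaster thought that C8 would then turn nucleophilic and close onto C3. The forecaster judged that C8 would be unwilling to accept O5 and that C4 would be a poor nucleophile toward C3. The forecaster expected that both ortho paths would lie below both meta paths. The forecaster argued that the aryl group would gain dispersive contact with the chain and the nitro group in the endo arrangement. The forecaster expected that endo would edge out exo within each pairing.

Now the barriers. Here the level is ωB97M-V/def2-TZVP//B3LYP-D3(BJ)/def2-SVP in the gas phase, energies are told in electronic energy and a barrier is measured from the separated molecules, save where something else is named. The blind forecast that the barriers would rise in the order the endo ortho path, the exo ortho path, the endo meta path and the exo meta path holds as far as the calculation tells them apart: in rising order of the barrier in electronic energy above the separated molecules at ωB97M-V/def2-TZVP//B3LYP-D3(BJ)/def2-SVP in the gas phase: the endo ortho path, 20.7 kcal/mol, and the exo ortho path, 20.9 kcal/mol, about the same; the endo meta path, 25.6 kcal/mol, and the exo meta path, 26.2 kcal/mol, about the same.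

The transition states come next, each with a ring of six reacting atoms, and the bond orders are of Wiberg's kind, in the IAO basis, at B3LYP-D3(BJ)/def2-SVP. C8-C3 has made 40% of its change in bond order at the transition state of the exo ortho path, and C4-O5 has made 43% of its change in bond order. C4-O5 and C8-C3 are about equally far along at the transition state of the exo ortho path. In the meta pairing of the exo form, C4-C3 has made 49% of its change in bond order at the transition state of the exo meta path, and C8-O5 has made 35% of its change in bond order. Turning to the endo form of the ortho pairing, C8-C3 has made 43% of its change in bond order at the transition state of the endo ortho path, while C4-O5 has made 42% of its change in bond order. The endo meta path forms C4-C3 and C8-O5, where C4-C3 has made 52% of its change in bond order at the transition state of the endo meta path, and C8-O5 has made 32% of its change in bond order. At the transition state of the endo meta path, C8-O5 is less advanced than C4-C3. For the balance between the two new bonds across the series, in rising order of the synchronicity at the transition state: the endo meta path, 0.77; the exo meta path, 0.84; the exo ortho path, 0.97, and the endo ortho path, 0.99, about the same. As for the place of the saddle point along the path, the transition state is central in all four paths.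

Back to the energies, and to the two ortho paths. The barrier in electronic energy above the separated molecules at ωB97M-V/def2-TZVP//B3LYP-D3(BJ)/def2-SVP in the gas phase of the exo ortho path and that of the endo ortho path lie 0.2 kcal/mol apart, which counts as about the same. The endo ortho path and the exo ortho path lie too close to name a winner. The endo ortho path also serves as the reference for the meta paths. The barrier in electronic energy above the separated molecules at ωB97M-V/def2-TZVP//B3LYP-D3(BJ)/def2-SVP in the gas phase of the endo meta path lies 4.9 kcal/mol above that of the endo ortho path. The barrier in electronic energy above the separated molecules at ωB97M-V/def2-TZVP//B3LYP-D3(BJ)/def2-SVP in the gas phase of the exo meta path lies 5.5 kcal/mol above that of the endo ortho path.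

A second set of barriers completes the comparison, with a barrier of 13.7 kcal/mol in electronic energy above the separated molecules at B3LYP-D3(BJ)/def2-SVP in the gas phase on the exo ortho path and a barrier of 20.0 kcal/mol in electronic energy above the separated molecules at B3LYP-D3(BJ)/def2-SVP in the gas phase on the exo meta path. Its endo members are a barrier of 13.6 kcal/mol in electronic energy above the separated molecules at B3LYP-D3(BJ)/def2-SVP in the gas phase on the endo ortho path and a barrier of 18.7 kcal/mol in electronic energy above the separated molecules at B3LYP-D3(BJ)/def2-SVP in the gas phase on the endo meta path.

Now the reaction energies. In rising order of the reaction energy in electronic energy between the separate, relaxed molecules of the two sides at ωB97M-V/def2-TZVP//B3LYP-D3(BJ)/def2-SVP in the gas phase: the exo meta path, -32.6 kcal/mol; the endo meta path, -29.8 kcal/mol, and the exo ortho path, -29.0 kcal/mol, about the same; the endo ortho path, -27.5 kcal/mol. Does the reaction energy go along with the barrier on these four paths? Among the four paths, in every pair that differs in both, the lower barrier in electronic energy above the separated molecules at ωB97M-V/def2-TZVP//B3LYP-D3(BJ)/def2-SVP in the gas phase goes with the higher reaction energy between the separate, relaxed molecules of the two sides; in one further pair the barrier differs though the reaction energy does not.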